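`C1COC(/[N:5]=[CH:1]/[CH:6]=[N+:4]=[N-:2])O1`

Must N5-N2 be made in `C1COC(/[N:5]=[CH:1]/[CH:6]=[N+:4]=[N-:2])O1>>C1COC([n:5]2[n:2][n:4][cH:6][cH:1]2)O1`, and which bond is broken?

As drawn, from left to right, this step is a ring closure of an alpha-diazoimine to a 1,2,3-triazole.

What is the molecule on the left? It is an open chain of five atoms, N5, C1, C6, N4 and N2, attached to a saturated five-membered ring of two oxygens and three carbons. N5 is doubly bonded to C1 and singly bonded to the ring carbon that stands between the two oxygens. C1 and C6 each carry one hydrogen and are joined by a single bond. C6 bears the diazo group, in which N4 has a formal positive charge and the terminal N2 a formal negative one.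

What is the molecule on the right? It is a neutral five-membered ring of three nitrogens and two carbons, and the saturated ring is its substituent on one nitrogen.

Which bonds differ between the two sides? N5-N2 forms and closes the new ring, joining the imine nitrogen to the terminal diazo nitrogen. Nothing breaks outright. N5-C1 and C6-N4 each drop to a single bond, and C1-C6 rises to a double bond.

What surrounds the new bond? N5 has three neighbours on the right: N2, C1 and the ring carbon between the oxygens. N2 has two, N5 and N4, and carries no hydrogen.

One set of geometries, optimised at B3LYP-D3(BJ)/def2-SVP, serves both levels; reaction energies are differences between the minima at the two ends of the path; electronic energies in the gas phase are used throughout. This step's reaction energy reads -17.6 kcal/mol at B3LYP/def2-SVP and -19.2 kcal/mol at B3LYP-D3(BJ)/def2-SVP; that is a shift of -1.6 kcal/mol. In this class, with 38 steps counted, the median shift is -0.9 kcal/mol, with eight of ten between -1.2 kcal/mol and -0.9 kcal/mol; this step is among those counted and lies under that span. As to a further step of the class, the class's rule gives its reaction energy at B3LYP-D3(BJ)/def2-SVP as the one at B3LYP/def2-SVP less 0.9 kcal/mol; the margin is 0.3 kcal/mol (how far the span above reaches from its median); it is the shift's spread that the margin measures: how near either level comes to the true value is another matter. This step by the rule: -17.6 kcal/mol less 0.9 kcal/mol comes to -18.5 kcal/mol, where B3LYP-D3(BJ)/def2-SVP gives -19.2 kcal/mol, 0.7 kcal/mol away, outside the margin.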